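At the reactant end of the path stand two molecules, `C/[N+:9]([CH2-:1])=[CH:7]/C` and `CC(=O)O[CH:5]=[CH2:2]`, and every bond in them is still as drawn. The step as a whole is written `C/[N+:9]([CH2-:1])=[CH:7]/C.CC(=O)O[CH:5]=[CH2:2]>>CC(=O)O[C@H:5]1[CH2:1][N:9](C)[C@H:7](C)[CH2:2]1`. As drawn, from left to right, this step is a 1,3-dipolar cycloaddition of an azomethine ylide to an alkene. In the ylide, N9 carries a formal positive charge and is bonded to a methyl group, to C1 and to C7. C1 is a methylene carbon with a formal negative charge. C7 is joined to N9 by a double bond and bears a methyl group and one hydrogen. The ylide thus offers a carbon-nitrogen-carbon unit with N9 in the middle and with C1 and C7 at its two ends. In the alkene, C5 and C2 are joined by a double bond; C5 bears the acetoxy group through an oxygen atom, and C2 is a methylene end. The two molecules share no bond at the reactant end.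

Reading the two sides of the drawing, two bonds form: C7-C2 and C1-C5. C7-N9 drops to a single bond, and C2-C5 drops to a single bond. The formal charges on N9 and C1 are gone on the product side. As drawn, C1, N9, C7, C2 and C5 make up a ring of five atoms in the product, with a methyl group on N9, a methyl group on C7 and the acetoxy group on C5. The transition state in the calculation is endo, with the acetoxy group as the reference group, and in it the reacting atoms form a ring of five atoms.

Unless something else is named, barriers are counted from the complex of the two partners and given in electronic energy, in the gas phase, at B3LYP-D3(BJ)/def2-SVP. The bond orders are of Wiberg's kind, in the IAO basis and the charges are IAO charges. The path runs in one stage. Where does the transition state lie? The transition state lies at 32% of the stretch of the path in which the bonds change. The atoms to look at are C7 with C2 and C1 with C5: once 32% of the stretch of the path in which the bonds change lies behind, the electronic energy at B3LYP-D3(BJ)/def2-SVP in the gas phase has come to 4.3 kcal/mol above the complex of the two partners; C7-C2 measures 2.46 Å (bond order 0.26), C1-C5 measures 2.44 Å (0.27). How high is the barrier? The calculation gives a 4.3 kcal/mol barrier at B3LYP-D3(BJ)/def2-SVP in the gas phase, in electronic energy, above the complex of the two partners. Beside it stands a 5.9 kcal/mol barrier at ωB97M-V/def2-TZVP//B3LYP-D3(BJ)/def2-SVP in the gas phase, in electronic energy, above the complex of the two partners. How far have the bond changes come at the transition state? Judged by how far the bond changes have come at the transition state, 24% on average (under 40% early, over 60% late), the transition state is early; the per cent of the stretch says where it lies on the way, which is another measure. C7-C2 and C1-C5 remain the bonds to read at a point beyond it: once 77% of the stretch of the path in which the bonds change lies behind, the electronic energy at B3LYP-D3(BJ)/def2-SVP in the gas phase has come to 24.2 kcal/mol below the complex of the two partners; C7-C2 measures 1.94 Å (bond order 0.81), C1-C5 measures 1.88 Å (0.81). The path goes on beyond the point at 77% of that stretch: the energy there is still 36.7 kcal/mol above the minimum at the product end of the path. Computed for the step is a reaction energy of -60.9 kcal/mol at B3LYP-D3(BJ)/def2-SVP in the gas phase, in electronic energy, between the minima at the two ends of the path.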